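`O=[C:1]=[CH:2]Br.CC(C(C)C)=[C:9]=[O:5]`

Two new bonds have to be made, C2-C9 and C1-O5, while C2-C1 drops to a single bond and C9-O5 drops to a single bond. C1 and C2 come from `O=[C:1]=[CH:2]Br`, in which C2 carries bromine and one hydrogen and C1 carries the oxygen of the ketene unit. C9 and O5 come from `CC(=[C:9]=[O:5])C(C)C`, in which C9 is doubly bonded to O5 and to a carbon bearing a methyl and an isopropyl group. In the product `C/C(=[C:9]1/[O:5][C:1](=O)[C@H:2]1Br)C(C)C`, C9, C2, C1 and O5 make up a four-membered ring; C1 keeps its own oxygen as a carbonyl group, C2 keeps the bromine, and C9 holds the carbon-carbon double bond that stands outside the ring. As drawn, from left to right, this step is a [2+2] cycloaddition of two ketenes to a 4-alkylidene beta-lactone (the diketene type).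

The saddle point of this step and the minima on both sides were optimised at B3LYP-D3(BJ)/def2-SVP, and each further level below is a single point on those geometries. How high is the barrier at the level of the geometry? How much energy separates the two sides? And how far do these numbers differ when the single point changes?

For the energies that answer these questions, unless something else is named, an energy here is an electronic energy at B3LYP-D3(BJ)/def2-SVP in the gas phase, and a barrier is counted from the separated molecules. The step has to pass a barrier of 18.4 kcal/mol in electronic energy above the separated molecules at B3LYP-D3(BJ)/def2-SVP in the gas phase. Between the two sides the calculation finds a -35.5 kcal/mol reaction energy in electronic energy between the separate, relaxed molecules of the two sides at B3LYP-D3(BJ)/def2-SVP in the gas phase.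

What does a change of basis set alone give? The single point on the same structures yields a barrier of 19.8 kcal/mol in electronic energy above the separated molecules at B3LYP-D3(BJ)/def2-TZVP//B3LYP-D3(BJ)/def2-SVP in the gas phase. It comes with a -29.6 kcal/mol reaction energy in electronic energy between the separate, relaxed molecules of the two sides at B3LYP-D3(BJ)/def2-TZVP//B3LYP-D3(BJ)/def2-SVP in the gas phase. Going from B3LYP-D3(BJ)/def2-SVP to B3LYP-D3(BJ)/def2-TZVP//B3LYP-D3(BJ)/def2-SVP, in electronic energy in the gas phase, raises the barrier, counted from the separated molecules, by 1.4 kcal/mol.

A further single point carries a different basis set again. It yields a barrier of 21.7 kcal/mol in electronic energy above the separated molecules at B3LYP/6-31G(d)//B3LYP-D3(BJ)/def2-SVP in the gas phase. The step there has a -32.3 kcal/mol reaction energy in electronic energy between the separate, relaxed molecules of the two sides at B3LYP/6-31G(d)//B3LYP-D3(BJ)/def2-SVP in the gas phase. Going from B3LYP-D3(BJ)/def2-SVP to B3LYP/6-31G(d)//B3LYP-D3(BJ)/def2-SVP, in electronic energy in the gas phase, raises the barrier, counted from the separated molecules, by 3.3 kcal/mol.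

What remains is a level that keeps the basis set of the geometry's level and carries another functional. Here the calculation arrives at a barrier of 22.0 kcal/mol in electronic energy above the separated molecules at ωB97X-D/def2-SVP//B3LYP-D3(BJ)/def2-SVP in the gas phase. For the two sides, the same single point places a -40.1 kcal/mol reaction energy in electronic energy between the separate, relaxed molecules of the two sides at ωB97X-D/def2-SVP//B3LYP-D3(BJ)/def2-SVP in the gas phase. Going from B3LYP-D3(BJ)/def2-SVP to ωB97X-D/def2-SVP//B3LYP-D3(BJ)/def2-SVP, in electronic energy in the gas phase, raises the barrier, counted from the separated molecules, by 3.6 kcal/mol. Outside that comparison, for steps of this kind the more reliable ωB97M-V/def2-TZVP puts the reaction energy about 7 kcal/mol lower than B3LYP-D3(BJ)/def2-TZVP does, which would make it about -37 kcal/mol for this step.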